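Bonds to track in `O=[c:1]1[o:7][n:6][c:4](-[c:2]2ccc(-c3ccccc3F)cc2)[o:8]1>>O=[C:1]=[O:7].Fc1ccccc1-c1cc[c:2]([N:6]=[C:4]=[O:8])cc1`: C2-N6 forms, while C2-C4, N6-O7 and C1-O8 break. The step drawn here, read from left to right, is a loss of carbon dioxide from a dioxazolone to an isocyanate (the Lossen type).

Left side, one molecule, `O=[c:1]1[o:7][n:6][c:4](-[c:2]2ccc(-c3ccccc3F)cc2)[o:8]1`: a five-membered ring of two carbons, two oxygens and one nitrogen. By label the ring runs C1, O7, N6, C4, O8 and closes back on C1. C1 carries an exocyclic carbonyl oxygen, which has no label. C4 has a third partner outside the ring, C2, a carbon of a phenyl ring. Para to C2, that phenyl ring bears a second phenyl ring, and the second ring has a fluorine on the carbon next to the link between the rings. N6 has just its two ring neighbours, O7 and C4, and no hydrogen.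

Right side, two molecules. One is carbon dioxide, `O=[C:1]=[O:7]`, made up of C1, O7 and the unlabelled oxygen. The other is the isocyanate, `[O:8]=[C:4]=[N:6][c:2]1ccc(-c2ccccc2F)cc1`, with the chain C2, N6, C4, O8. C2 passes from C4 to N6 and takes the whole two-ring unit with it. O7 leaves N6, and its bond to C1 is what remains to it: O7-C1 rises to a double bond. O8 leaves C1 and is bound to C4 alone: C4-O8 rises to a double bond. C4 has two neighbours on this side, N6 and O8, and it ends up as the central carbon of the isocyanate group.

The geometries come from B3LYP-D3(BJ)/def2-SVP and stay the same at both levels; reaction energies are differences between the separate, relaxed molecules of the two sides; the comparison is of electronic energies in the gas phase. For this step the calculation gives a reaction energy of -44.3 kcal/mol at B3LYP/def2-SVP and of -40.8 kcal/mol at B3LYP-D3(BJ)/def2-SVP; the shift is +3.5 kcal/mol. For this class (256 counted steps), the shift has its median at +3.5 kcal/mol; +3.2 kcal/mol to +4.2 kcal/mol holds eight of ten; among those counted, this step lies inside that span. With a further step of this class in hand, the estimate of the reaction energy at B3LYP-D3(BJ)/def2-SVP is the value at B3LYP/def2-SVP plus 3.5 kcal/mol, with a margin of 0.7 kcal/mol, as far as that span reaches from the median; it is the shift's spread that the margin measures: how near either level comes to the true value is another matter. Worked on this step, -44.3 kcal/mol plus 3.5 kcal/mol makes -40.8 kcal/mol: the value at B3LYP-D3(BJ)/def2-SVP, to the tenth.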